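Notes to self on this one. The forecaster had the drawn structures and the list of changing bonds, and it had no computed number of any kind.

The step as drawn is `c12c(c(cn2CC2CCOCC2)C(=O)C2C(C)(C)C2(C)C)[cH:8][cH:4][c:1](OCc2ccccc2)c1.[CH3:7]>>c1ccccc1CO[C:1]1=Cc2n(cc(C(=O)C3C(C)(C)C3(C)C)c2[CH:8][C@@H:4]1[CH3:7])CC1CCOCC1`. In kind, the step is an attack of a small carbon radical on a carbon of a six-membered aromatic ring. The benzyloxy group stands on C1. C4 and C8 each carry one hydrogen. In the product C4 bears a hydrogen and the methyl carbon C7, and C8 is drawn as a carbon radical. C1 keeps the benzyloxy group and is drawn with a double bond to the ring carbon on its other side. C4-C7 forms, and C4-C8 and C1-C4 each drop to a single bond in the drawing.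

The forecaster reasoned that the unpaired electron would sit largely on C8 and that spin would spread toward the pyrrole ring and the ketone, but it was mistaken about the ketone, as resonance carries the spin to the ring-fusion carbon beside nitrogen and to C1, not into the carbonyl group. It thought that the extended conjugation it had assumed should lower the barrier a little against addition to plain benzene. The forecaster expected polar effects to be small. It reasoned that losing the benzenoid ring should still cost energy. It argued that an early transition state would feel only part of the radical stabilization. The forecaster reasoned that joining two species into one at standard state should add a free energy cost from lost translational and rotational entropy. It expected zero-point and thermal terms to offset that cost only in part. The forecaster concluded with a single free energy figure. The forecaster expected an exothermic step and an early transition state with a long forming bond. It judged that the stabilization here would leave C4-C7 close to the usual distance for methyl additions to aromatic rings.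

Over to the calculated side: the measure is gas-phase free energy (1 atm, 298 K, low modes treated after Grimme), from the separated molecules. A neural network potential named OrbMol v2 gave geometries and energies.

The climb comes out as a barrier of 20.2 kcal/mol. The blind guess of 16.5 kcal/mol for the barrier lay 3.7 kcal/mol too low. For the step as a whole there is a reaction energy that comes to -1.6 kcal/mol between the separate, relaxed molecules of the two sides. The path was traced from one starting conformer.

Now the ring bonds around C4. The substrate shows C4-C8 of length 1.38 Å at the path's start and a C1-C4 distance of 1.41 Å at the path's reactant end. The same two bonds then show C4-C8 at 1.41 Å in the transition state and a C1-C4 distance of 1.43 Å at the transition state. On the other side of the step stand a C4-C8 distance of 1.50 Å at the product end and a C1-C4 distance of 1.51 Å at the end of the path.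

That leaves C4 and C7, which show C4-C7 of length 1.54 Å at the product end of the path and a C4-C7 distance of 2.16 Å at the saddle. The forecast of 2.30 Å for C4-C7 came out 0.14 Å too long. The potential stands in for ωB97M-V in def2-TZVPD. One shift fitted to DFT on related steps raised the energy of the separated reactants by four tenths of a kcal/mol.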